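Let us put the whole thing on the board and look at it for a while: `CC(=O)[CH:1]=[N+:8]=[N-:2].C[C:7](C1CC1)=[S:5]>>CC(=O)[C@H:1]1[N:8]=[N:2][C@@:7](C)(C2CC2)[S:5]1`. On the left, C1 carries an acetyl group and one hydrogen, and it is double-bonded to N8; N8 is double-bonded in turn to the terminal N2. On the right, C7 carries a methyl group and a cyclopropyl ring, and it is double-bonded to S5.

As drawn, from left to right, this step is a 1,3-dipolar cycloaddition of a diazo compound to a thiocarbonyl group.

Now we read across to the right-hand side of the arrow. C1 keeps its acetyl group and its hydrogen, C7 keeps its methyl group and its cyclopropyl ring, and a five-membered ring holds C1, N8, N2, C7 and S5. Two bonds form as drawn: C1-S5 forms, and N2-C7 forms. C1-N8 drops to a single bond, and S5-C7 drops to a single bond.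

We write two conventions in the corner of the board: unless something else is named, an energy here is an electronic energy at B3LYP-D3(BJ)/def2-SVP in the gas phase, and a barrier is counted from the complex of the two partners; bond orders are Wiberg bond orders in the IAO basis. The path has a single stage. We keep our eyes on C1, S5, N2 and C7 from here on.

Where along the stretch does the transition state lie? The transition state comes at 48% of the stretch of the path in which the bonds change. We read off the gaps between C1 and S5 and between N2 and C7 at that spot: at 48% of the stretch of the path in which the bonds change the electronic energy at B3LYP-D3(BJ)/def2-SVP in the gas phase is 15.5 kcal/mol above the complex of the two partners, with C1-S5 at 2.42 Å (bond order 0.37), N2-C7 at 2.09 Å (0.39). With C1-S5 and N2-C7 at these lengths, the calculation gives a barrier of 15.5 kcal/mol in electronic energy above the complex of the two partners at B3LYP-D3(BJ)/def2-SVP in the gas phase, and right beside it stands a barrier of 17.1 kcal/mol in electronic energy above the complex of the two partners at ωB97M-V/def2-TZVP//B3LYP-D3(BJ)/def2-SVP in the gas phase.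

How far have the changes around C1 and C7 come at this saddle point? Judged by how far the bond changes have come at the transition state, 39% on average (under 40% early, over 60% late), the transition state is early; the per cent of the stretch says where it lies on the way, which is another measure. Which of the two new bonds, C1-S5 or N2-C7, has come further? N2-C7 and C1-S5 are about equally far along at the transition state. And along the whole path, do C1-S5 and N2-C7 change together, or does one go and then the other? Along the path C1-S5 and N2-C7 change together. At what point is each of the two half changed? C1-S5 is half changed at 56% of the stretch of the path in which the bonds change, and N2-C7 is half changed at 56% of that stretch.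

We follow the same atom pairs, C1 with S5 and N2 with C7, on along the path to a new spot: at 98% of the stretch of the path in which the bonds change the electronic energy at B3LYP-D3(BJ)/def2-SVP in the gas phase is 5.8 kcal/mol below the complex of the two partners, with C1-S5 at 1.95 Å (bond order 0.89), N2-C7 at 1.55 Å (0.92). The point at 98% of that stretch is not the path's end: its energy stands 3.2 kcal/mol above the minimum at the product end of the path. For the step as a whole we have a -9.0 kcal/mol reaction energy in electronic energy between the minima at the two ends of the path at B3LYP-D3(BJ)/def2-SVP in the gas phase. On the same geometries the more reliable ωB97M-V/def2-TZVP gives this step a reaction energy of -16.9 kcal/mol.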